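`CC[C:7](=[C:8]=[O:9])[C:10](C)=[O:2].C[C:3]#[CH:4]>>CC[c:7]1[c:8](=[O:9])[cH:4][c:3](C)[o:2][c:10]1C`

`CC[C:7](=[C:8]=[O:9])[C:10](C)=[O:2].CO[C:3]#[CH:4]>>CC[c:7]1[c:8](=[O:9])[cH:4][c:3](OC)[o:2][c:10]1C`

As drawn, from left to right, either reaction is a [4+2] cycloaddition of an alpha-oxoketene with an alkyne to a 4H-pyran-4-one.

One change between the two: C3 of the alkyne carries a methyl group in the methyl member and a methoxy group, attached through its oxygen, in the methoxy member. C3 is itself a reacting atom, one that gains a bond, so the varied group sits directly on the reaction centre. Note for later: all the rest is shared.

The other partner is identical in both members. C7 carries an ethyl group and is double-bonded to C8, the ketene carbon, which in turn is double-bonded to O9. C7 is also single-bonded to C10, an acetyl carbon with O2 as its carbonyl oxygen. In the alkyne, C3 is triple-bonded to C4, and C4 carries the terminal hydrogen.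

Two bonds form in both members: O2-C3 and C8-C4. No bond breaks and no atom leaves. As drawn, O2-C10 drops to a single bond, C7-C8 drops to a single bond, C3-C4 drops to a double bond and C10-C7 rises to a double bond.

Each product is a six-membered ring. Going round it: O2, C3, C4, C8, C7, C10, back to O2. C8 holds O9 as the ring ketone, C7 the ethyl group, C10 its methyl group, C4 its hydrogen. C3 holds the varied group, methyl or methoxy.

Each structure is the one optimised in the gas phase, with the solvent model added by a single-point calculation; two barriers that lie 1.0 kcal/mol or less apart count as too close to call; for either member a barrier is the height above the separated molecules; every barrier below is an electronic energy at B3LYP-D3(BJ)/def2-SVP.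

In the gas phase the barrier is 16.0 kcal/mol for the methyl member and 7.2 kcal/mol for the methoxy member: the methoxy member has the lower barrier, by 8.8 kcal/mol.

For the methyl member the barrier in a conductor-like polarizable continuum model of toluene is 17.1 kcal/mol, for the methoxy member it is 8.7 kcal/mol; between the two lies a gap of 8.4 kcal/mol, the methoxy member being the lower.

The barriers move by +1.1 kcal/mol for the methyl member and by +1.5 kcal/mol for the methoxy member between the gas phase and the conductor-like model of toluene: the gap (the methoxy member's barrier less the methyl member's) goes from -8.8 kcal/mol to -8.4 kcal/mol and so moves by 0.4 kcal/mol.

Over 301 counted pairs, made of 218 reactions of this class, by size, the median move is 1.4 kcal/mol for a barrier and 0.2 kcal/mol for a gap, and eight gaps of ten move by 0.4 kcal/mol or less; of the 196 pairs with a called gap in the gas phase the order is the same in the conductor-like model of toluene for 181, the other way round for none and too close to call for 15; this pair is one of those counted.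

For a further pair of this class, the gap in the gas phase stands for the gap in the conductor-like model of toluene, give or take 0.4 kcal/mol in eight cases of ten; a single barrier is another matter: its median move, 1.4 kcal/mol, is at least twice the gap's, 0.2 kcal/mol; these numbers are on the change of medium alone, not on how true the continuum model is.

This pair's own move of the gap, 0.4 kcal/mol, lies within the 0.4 kcal/mol that covers eight cases of ten; the pair's order holds: the methoxy member has the lower barrier in the gas phase and in the conductor-like model of toluene.

How often such an estimate holds was counted on some computed cases of the class; for further cases it may hold less often.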